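The bonds to be made and broken stand in the reaction `C/[CH:3]=[CH:4]/[CH:2]=[CH2:9].O=C/[CH:1]=[CH:8]/Cl>>C[C@H:3]1[CH:4]=[CH:2][CH2:9][C@@H:1](C=O)[C@@H:8]1Cl`. The step drawn here, read from left to right, is a Diels-Alder reaction. Two carbon-carbon single bonds have to be made: C9-C1 forms, and C3-C8 forms. No bond is severed outright; what the reactants give up is double-bond order. The diene `C/[CH:3]=[CH:4]/[CH:2]=[CH2:9]` is an open chain of four carbons in the order C3, C4, C2, C9, with the double bonds C3-C4 and C2-C9 joined by the single bond C4-C2. C9 is a methylene end and carries no substituent. C3 bears a methyl group, drawn trans to C2 across its double bond. The alkene `O=C/[CH:1]=[CH:8]/Cl` has the double bond C1-C8: C1 bears an aldehyde group and C8 a chlorine atom, the two drawn trans to each other. The new bonds therefore tie the methylene end of the diene to the aldehyde-bearing carbon, and its methyl-bearing end to the chlorine-bearing carbon. Four further bonds change their order as drawn. C1-C8 drops to a single bond, C4-C3 drops to a single bond, and C9-C2 drops to a single bond, while C2-C4 rises to a double bond. The product `C[C@H:3]1[CH:4]=[CH:2][CH2:9][C@@H:1](C=O)[C@@H:8]1Cl` holds a new ring of six carbons with C2-C4 as its one double bond; C3 keeps the methyl group, C1 the aldehyde group and C8 the chlorine atom, and these three carbons are drawn as stereocentres. At the saddle point the reacting atoms form a ring of six atoms, and the shape is endo, with the aldehyde's carbonyl group s-cis to the C1-C8 double bond. Barriers from the separated molecules, in electronic energy, in the gas phase, on geometries optimised at B3LYP-D3(BJ)/def2-SVP. The barrier of this step: 10.3 kcal/mol at B3LYP-D3(BJ)/def2-SVP; 15.2 kcal/mol at B3LYP-D3(BJ)/def2-TZVP; the move, +4.9 kcal/mol. Over 3,831 steps of the class, computed alike, that change has a median of +4.1 kcal/mol; its middle eight tenths run from +3.3 kcal/mol to +5.1 kcal/mol: this step lies inside that span. In eight of ten or more of these steps the class's median, added to the barrier at B3LYP-D3(BJ)/def2-SVP, gave the barrier at B3LYP-D3(BJ)/def2-TZVP to within 1.0 kcal/mol: on a next step of the class computed alike allow for that much. On this step itself 10.3 kcal/mol with the median added gives 14.4 kcal/mol, 0.8 kcal/mol from the 15.2 kcal/mol at B3LYP-D3(BJ)/def2-TZVP: within that allowance.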